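`C/[CH:2]=[CH:5]/[CH:9]=[CH2:8].CC/[CH:4]=[N:6]/C`

Two bonds have to form, C2-C4 and C8-N6, in `C/[CH:2]=[CH:5]/[CH:9]=[CH2:8].CC/[CH:4]=[N:6]/C>>CC[C@@H:4]1[C@H:2](C)[CH:5]=[CH:9][CH2:8][N:6]1C`. C4-N6 drops to a single bond. C5-C9 rises to a double bond. C2-C5 and C9-C8 drop to single bonds. I check the ends. C2 and C8 are the termini of the diene, and C4 and N6 are the two atoms of the heterodienophile. C2 carries the methyl group, C4 carries the ethyl group, and N6 carries a methyl group of its own. As drawn, from left to right, this step is a hetero-Diels-Alder reaction of a diene with a heterodienophile.

Now the saddle point. The reacting atoms there form a ring of six atoms, and the shape is endo, with ethyl as the reference group. I take that saddle point and the minima on both sides as optimised at B3LYP-D3(BJ)/def2-SVP. Every other level is a single point on those geometries. Three questions are open. What does each other level do to the barrier? How high is the barrier at each level? What becomes of the reaction energy?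

I fix my reference now: unless something else is named, barriers are counted from the separated molecules and given in electronic energy, in the gas phase, at B3LYP-D3(BJ)/def2-SVP. I begin with the basis set unchanged, and with B3LYP-D3(BJ)/def2-SVP as the reference, B3LYP/def2-SVP//B3LYP-D3(BJ)/def2-SVP gives a barrier, counted from the separated molecules, that is 11.2 kcal/mol higher, in electronic energy in the gas phase. Next I change the basis set, and with B3LYP-D3(BJ)/def2-SVP as the reference, B3LYP-D3(BJ)/def2-TZVP//B3LYP-D3(BJ)/def2-SVP gives a barrier, counted from the separated molecules, that is 3.9 kcal/mol higher, in electronic energy in the gas phase. Then I turn to a second functional with a basis set of its own, and with B3LYP-D3(BJ)/def2-SVP as the reference, M06-2X/6-31G(d)//B3LYP-D3(BJ)/def2-SVP gives a barrier, counted from the separated molecules, that is 1.5 kcal/mol higher, in electronic energy in the gas phase. I keep that functional for the final change of basis set, and with B3LYP-D3(BJ)/def2-SVP as the reference, M06-2X/def2-TZVP//B3LYP-D3(BJ)/def2-SVP gives a barrier, counted from the separated molecules, that is 4.9 kcal/mol higher, in electronic energy in the gas phase.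

Those were the shifts, so I write down the heights in the same order. The barrier in electronic energy above the separated molecules in the gas phase, always with the saddle point and the minima on both sides as optimised at B3LYP-D3(BJ)/def2-SVP, comes to 22.4 kcal/mol at B3LYP-D3(BJ)/def2-SVP, 33.6 kcal/mol at B3LYP/def2-SVP, 26.3 kcal/mol at B3LYP-D3(BJ)/def2-TZVP, 23.9 kcal/mol at M06-2X/6-31G(d) and 27.3 kcal/mol at M06-2X/def2-TZVP.

The reaction energy is the last question, and I keep the same order of levels. I start from a reaction energy that comes to -28.3 kcal/mol in electronic energy between the separate, relaxed molecules of the two sides at B3LYP-D3(BJ)/def2-SVP in the gas phase. Beside it I set a reaction energy that comes to -17.7 kcal/mol in electronic energy between the separate, relaxed molecules of the two sides at B3LYP/def2-SVP//B3LYP-D3(BJ)/def2-SVP in the gas phase. Then comes a reaction energy that comes to -20.5 kcal/mol in electronic energy between the separate, relaxed molecules of the two sides at B3LYP-D3(BJ)/def2-TZVP//B3LYP-D3(BJ)/def2-SVP in the gas phase. I add a reaction energy that comes to -34.4 kcal/mol in electronic energy between the separate, relaxed molecules of the two sides at M06-2X/6-31G(d)//B3LYP-D3(BJ)/def2-SVP in the gas phase. I close on a reaction energy that comes to -28.9 kcal/mol in electronic energy between the separate, relaxed molecules of the two sides at M06-2X/def2-TZVP//B3LYP-D3(BJ)/def2-SVP in the gas phase.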